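Here is the step, and I want you to read the groups on its reacting atoms straight off the drawing: `C/[CH:6]=[C:2](C)\[C:8](N)=[C:3](/N)O>>C[C@H:6]1[C@@:3](N)(O)[C:8](N)=[C:2]1C`. This step is classed by the bonds that change in it: a carbon-carbon bond forms, a carbon-carbon single bond becomes a double bond and two carbon-carbon double bonds become single bonds; the other members are steps that start from one molecule, taken from a public data set and computed anew, that share this pattern. Of a structure only the changing bonds, and which of them have an atom in common, decide on membership; 10 non-hydrogen atoms is the largest member's size.

What do you see at the two ends of the carbon chain? C3 carries an amino group and a hydroxyl group, and C6 carries one hydrogen and a methyl group. And on the two inner atoms? C8 carries an amino group and C2 carries a methyl group. You are looking at one open-chain molecule, a conjugated diene: its double bonds are C2-C6 and C3-C8, and the single bond C8-C2 joins them. Which bonds change? The two ends of the diene meet, and C3-C6 forms as a new carbon-carbon bond. C3-C8 drops to a single bond, C2-C6 drops to a single bond, and C8-C2 rises to a double bond. What do you get from that? A cyclobutene, with a ring of four carbons. C3 and C6 are now saturated ring carbons, each drawn as a stereocentre: C3 with its amino and hydroxyl groups, C6 with its hydrogen and methyl group.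

Barriers from the minimum at the reactant end of the path, in electronic energy, in the gas phase, on geometries optimised at B3LYP-D3(BJ)/def2-SVP. -1.6 kcal/mol: by so much this step's barrier moves from M06-2X/def2-TZVP, 49.5 kcal/mol, to ωB97M-V/def2-TZVP, 47.9 kcal/mol. The class's own record, 388 steps computed alike: a median move of -1.5 kcal/mol, eight of ten from -1.9 kcal/mol to -1.1 kcal/mol: this step lies inside that span. Take the barrier at M06-2X/def2-TZVP of a next step computed alike and add the median of its class; the barrier at ωB97M-V/def2-TZVP should lie within 0.4 kcal/mol of that: eight of ten or more of the counted steps lay inside. Left as it stands, this step's 49.5 kcal/mol at M06-2X/def2-TZVP lies 1.6 kcal/mol from its barrier at ωB97M-V/def2-TZVP; with the median added the sum reads 48.0 kcal/mol and misses by 0.1 kcal/mol: within the allowance. This step belongs to the 388 steps counted.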